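The reactant `NC(=O)C[C@H]1CO1` carries a primary amide and a monosubstituted epoxide, joined through one methylene group. With labels it is `N[C:7](=[O:5])[CH2:9][C@@H:3]1[O:2][CH2:1]1`. The amide carbon C7 bears the amino group and the carbonyl oxygen O5, and it is bonded to the methylene carbon C9. C9 in turn is bonded to C3, the substituted carbon of the three-membered ring, whose other members are O2 and the methylene carbon C1. The product `[CH2:9]=[C:7](N)[O:5][CH2:1][CH:3]=[O:2]` holds an aldehyde and an amino-substituted enol ether. Reading one drawing against the other, O5-C1 forms, C1-O2 breaks and C9-C3 breaks. C3-O2 rises to a double bond, C7-C9 rises to a double bond, and C7-O5 drops to a single bond. The reacting atoms O5, C1, O2, C3, C9 and C7 make up a ring of six atoms at the transition state.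

What would one expect from the drawings alone? The forecaster reasoned that a neutral carbonyl oxygen should be a weak nucleophile. It reasoned further that reaching the epoxide carbon from within a six-atom array would force an awkward geometry, and that an unactivated carbon-carbon bond would have to be given up. On this reasoning the forecaster expected a high barrier. As to timing, the forecaster judged the epoxide carbon-oxygen bond to be the weakest link, so it expected that cleavage to run ahead of the new bond from the amide oxygen. The forecaster pictured the new bond closing in a second phase of the descent, so that the path would run in two stages through one saddle point. It expected the transition state to sit about midway, since the breaking bonds should be partly gone there while the forming bond would still be long.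

Two conventions are needed for what comes next. On the energies, barriers are counted from the minimum at the reactant end of the path; unless something else is named they are given in electronic energy, in the gas phase, at B3LYP-D3(BJ)/def2-SVP. On the bonds, by bond order is meant the Wiberg bond order in the IAO basis, by charge the IAO charge.

On the way up, the place to look is the epoxide carbon C1, held between the departing O2 and the incoming O5: 25% into the stretch of the path in which the bonds change, the electronic energy at B3LYP-D3(BJ)/def2-SVP in the gas phase stands at 40.6 kcal/mol above the minimum at the reactant end of the path; O5-C1 is 2.04 Å long (bond order 0.24), C1-O2 is 1.97 Å long (0.58), C9-C3 is 1.55 Å long (0.93). Where does the top of the path lie? The calculation answers that the transition state lies at 38% of the stretch of the path in which the bonds change. For its height the calculation gives a barrier of 45.6 kcal/mol in electronic energy above the minimum at the reactant end of the path at B3LYP-D3(BJ)/def2-SVP in the gas phase, and beside it a barrier of 46.9 kcal/mol in electronic energy above the minimum at the reactant end of the path at ωB97M-V/def2-TZVP//B3LYP-D3(BJ)/def2-SVP in the gas phase. On the height, the blind forecast of 41.0 kcal/mol for the barrier in electronic energy above the minimum at the reactant end of the path at B3LYP-D3(BJ)/def2-SVP in the gas phase came out 4.6 kcal/mol too low. On the position of the saddle point, the blind forecast that the transition state would be central holds: judged by how far the bond changes have come, the transition state is central.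

Beyond the top, attention turns to the carbon-carbon bond that joins the amide side to the former epoxide carbon. There, 74% into the stretch of the path in which the bonds change, the electronic energy at B3LYP-D3(BJ)/def2-SVP in the gas phase stands at 31.5 kcal/mol above the minimum at the reactant end of the path; O5-C1 is 1.45 Å long (bond order 0.90), C1-O2 is 2.42 Å long (0.08), C9-C3 is 1.92 Å long (0.47). Do the three bonds change one after the other? According to the calculation, along the path C9-C3 lags behind C1-O2, and along the path C9-C3 lags behind O5-C1. For the two bonds at the epoxide methylene carbon, the blind forecast that C1-O2 would change before O5-C1 along the path has the numbers leaning its way: the bond orders before the top put C1-O2 ahead, though not by enough on every measure for a firm call. On the number of phases, the forecast that the path would run in two stages does not hold: the path has a single stage.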